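Student: The same two molecules can join in two orientations; how do I tell the two routes apart, and how high is each barrier?

Tutor: Begin with what the two routes share. Both start from `C[N-:4][N+:5]#[C:7]C(F)(F)F` and `C[C:9]([N+](=O)[O-])=[CH2:8]`. In the first molecule a chain of three atoms does the work: N4, which bears a methyl group and a formal negative charge, then N5 with a formal positive charge, then C7, which bears the trifluoromethyl group. In the second molecule the reacting atoms are the two carbons of the double bond: C8 is the methylene end, and C9 is the substituted carbon, bearing both a methyl group and the nitro group. In either orientation the ends of the three-atom chain, N4 and C7, each bond to one of the two alkene carbons, and the product holds a ring of five atoms. In either orientation the triple bond drawn between C7 and N5 becomes a double bond in the product, and the double bond between C8 and C9 becomes a single bond.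

Now the fork. On the substituted carbon at nitrogen path, C7-C8 forms and N4-C9 forms, which gives `CN1N=C(C(F)(F)F)C[C@@]1(C)[N+](=O)[O-]`. The whole change is `C[N-:4][N+:5]#[C:7]C(F)(F)F.C[C:9]([N+](=O)[O-])=[CH2:8]>>C[N:4]1[N:5]=[C:7](C(F)(F)F)[CH2:8][C@@:9]1(C)[N+](=O)[O-]`. On the substituted carbon at carbon path the alkene is turned round: C7-C9 forms and N4-C8 forms, which gives `CN1C[C@@](C)([N+](=O)[O-])C(C(F)(F)F)=N1`. The atoms are the same, and only the pairing differs.

That leaves open questions. How far has each new bond come at its saddle point? Where does each saddle point lie along its route? How high is each barrier from the common starting point?

To talk about bonds in the making we need a yardstick: bond orders are Wiberg bond orders in the IAO basis and charges are IAO charges, at B3LYP-D3(BJ)/def2-SVP. Take the substituted carbon at nitrogen path. There C7-C8 stands at 26% of its change in bond order at the transition state of the substituted carbon at nitrogen path, and N4-C9 stands at 12% of its change in bond order. Turn to the substituted carbon at carbon path. There C7-C9 stands at 22% of its change in bond order at the transition state of the substituted carbon at carbon path, and N4-C8 stands at 25% of its change in bond order. For this second pairing the calculation adds that N4-C8 and C7-C9 are about equally far along at the transition state of the substituted carbon at carbon path. As for the place of each saddle point along its route, the transition state is early in both paths.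

What about the charges on the reacting atoms? On the chain of three atoms, the two paths are about the same in the charge on C7 and the charge on N4, all at the transition state. The alkene carbons come next. The substituted carbon at nitrogen path shows a charge of -0.26 e on C8 at the transition state of the substituted carbon at nitrogen path and a charge of 0.04 e on C9. The substituted carbon at carbon path shows a charge of -0.26 e on C8 at the transition state of the substituted carbon at carbon path and a charge of 0.04 e on C9.

Now the energies, and a convention comes with them: unless something else is named, an energy here is an electronic energy at ωB97M-V/def2-TZVP on geometries from B3LYP-D3(BJ)/def2-SVP in the gas phase, and a barrier is counted from the separated molecules. Look at the two products. In the computed energies, the reaction energy in electronic energy between the separate, relaxed molecules of the two sides at ωB97M-V/def2-TZVP//B3LYP-D3(BJ)/def2-SVP in the gas phase on the substituted carbon at carbon path, -70.5 kcal/mol, is higher than that on the substituted carbon at nitrogen path, -75.4 kcal/mol.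

Then the barriers, both counted from the same pair of starting molecules. According to the calculation, going from the substituted carbon at carbon path to the substituted carbon at nitrogen path lowers the barrier in electronic energy above the separated molecules at ωB97M-V/def2-TZVP//B3LYP-D3(BJ)/def2-SVP in the gas phase by 5.5 kcal/mol, from 6.4 kcal/mol to 0.9 kcal/mol. That brings us to the verdict: the substituted carbon at nitrogen path is favoured over the substituted carbon at carbon path, of the paths computed.

You may also ask what the barriers look like at the level at which the geometries themselves were optimised. There, the barrier in electronic energy above the separated molecules at B3LYP-D3(BJ)/def2-SVP in the gas phase on the substituted carbon at carbon path, 1.1 kcal/mol, is higher than that on the substituted carbon at nitrogen path, -4.9 kcal/mol.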